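Notes to self on what "the barrier" means for this hydrogen transfer. The two partners are `[BH3-:6][NH3+:8]` and `COC[C:4](C)=[O:1]`. In the first, B6 carries a formal negative charge and N8 a formal positive one, and both atoms carry hydrogens only. In the ketone, C4 is doubly bonded to O1 and bears a methyl group on one side and a methoxymethyl group on the other. The products are `[BH2:6][NH2:8]` and `COC[C@@H:4](C)[OH:1]`. H6 leaves boron: B6-H6 breaks and H6-C4 forms. H8 leaves nitrogen: H8-N8 breaks and H8-O1 forms. C4-O1 drops to a single bond.

Before any number, the blind forecast. The forecaster pictured both hydrogens moving in a single pass, without an ionic intermediate. It reasoned that the two carbon groups on C4 should make this carbon less ready to take up a hydride than in an aldehyde. It thought the methoxymethyl group would pull electron density away and offset part of the methyl group's donation. On the energy of reaction, the forecaster argued that turning a ketone into a secondary alcohol should release energy. It reasoned that taking two hydrogens off the boron-nitrogen partner would cost only a small amount, because the new pi bonding between B6 and N8 would pay back much of the loss.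

Now the convention: what follows is electronic energy at ωB97M-V/def2-TZVP on geometries from B3LYP-D3(BJ)/def2-SVP in the gas phase wherever nothing else is named, with each barrier counted from the separated molecules. For the saddle point the calculation finds a barrier of 6.7 kcal/mol in electronic energy above the separated molecules at ωB97M-V/def2-TZVP//B3LYP-D3(BJ)/def2-SVP in the gas phase. On that height, the blind forecast of 22.0 kcal/mol for the barrier in electronic energy above the separated molecules at ωB97M-V/def2-TZVP//B3LYP-D3(BJ)/def2-SVP in the gas phase was 15.3 kcal/mol too high. Across the whole step there is a reaction energy of -23.1 kcal/mol in electronic energy between the separate, relaxed molecules of the two sides at ωB97M-V/def2-TZVP//B3LYP-D3(BJ)/def2-SVP in the gas phase. The blind forecast of -13.0 kcal/mol for the reaction energy in electronic energy between the separate, relaxed molecules of the two sides at ωB97M-V/def2-TZVP//B3LYP-D3(BJ)/def2-SVP in the gas phase was 10.1 kcal/mol too high.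

Same saddle point, other kinds of energy. Zero-point energy is the vibrational energy that a molecule keeps even in its lowest vibrational state. With that term added, going from electronic energy to electronic energy with zero-point energy at B3LYP-D3(BJ)/def2-SVP in the gas phase moves the barrier, counted from the separated molecules, by 0.2 kcal/mol, which counts as about the same. The next kind is enthalpy: going from electronic energy to enthalpy at B3LYP-D3(BJ)/def2-SVP in the gas phase lowers the barrier, counted from the separated molecules, by 1.4 kcal/mol. With the thermal terms in place the saddle point has a barrier of 5.3 kcal/mol in enthalpy above the separated molecules at ωB97M-V/def2-TZVP//B3LYP-D3(BJ)/def2-SVP in the gas phase. Then free energy, where going from electronic energy to free energy (harmonic, 1 atm) at B3LYP-D3(BJ)/def2-SVP in the gas phase raises the barrier, counted from the separated molecules, by 11.6 kcal/mol. That leaves a barrier of 18.3 kcal/mol in free energy (harmonic, 1 atm) above the separated molecules at ωB97M-V/def2-TZVP//B3LYP-D3(BJ)/def2-SVP in the gas phase. Treating the low modes after Grimme, I get a barrier of 18.4 kcal/mol in free energy (low modes after Grimme, 1 atm) above the separated molecules at ωB97M-V/def2-TZVP//B3LYP-D3(BJ)/def2-SVP in the gas phase. The standard state is the remaining choice. In the harmonic version it comes out as a barrier of 16.4 kcal/mol in free energy (harmonic, 1 M) above the separated molecules at ωB97M-V/def2-TZVP//B3LYP-D3(BJ)/def2-SVP in the gas phase, and with the Grimme treatment as a barrier of 16.5 kcal/mol in free energy (low modes after Grimme, 1 M) above the separated molecules at ωB97M-V/def2-TZVP//B3LYP-D3(BJ)/def2-SVP in the gas phase.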